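For the step `C[C:5](=O)[C@@:8]1(C)[CH:4]=[CH:9][C:2](C=O)=[CH:3]1>>C[C:5](=O)[C@H:3]1[C:8](C)=[CH:4][CH:9]=[C:2]1C=O`, which bonds change between which atoms, and what barrier does the step have?

The bond C5-C3 has to be made and the bond C5-C8 has to be broken. As drawn, from left to right, this step is a [1,5]-sigmatropic shift of an acyl group around a cyclopentadiene ring. The group in question is the acetyl group: C5 is its carbonyl carbon, and C5 carries a methyl group and a doubly bonded oxygen. In the reactant, the five-membered carbon ring runs from C8 through C4, C9, C2 and C3 and back to C8. C8 is the one saturated ring atom. It bears the acetyl group and a methyl group, and it has no hydrogen. C3 is its ring neighbour and carries one hydrogen, as do C4 and C9. C2 carries a formyl group and no hydrogen. The two double bonds of the ring are C9-C4 and C3-C2.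

C5-C8 breaks and C5-C3 forms, and the acetyl group passes to the neighbouring ring atom. The ring itself stays five-membered, and the bonds inside it change their order. C3-C2 drops to a single bond, and C9-C4 drops to a single bond. C8-C4 rises to a double bond, and C2-C9 rises to a double bond. In the product, C3 is the saturated ring atom and a stereocentre, bearing the acetyl group and its hydrogen. C8 now bears the methyl group as its one substituent and stands in a ring double bond. The formyl group remains on C2, which now has C3 as its saturated neighbour.

Gas phase, electronic energies, barriers from the reactant at its lowest located minimum; the geometries come from B3LYP-D3(BJ)/def2-SVP. The barrier of this step: 17.0 kcal/mol at B3LYP-D3(BJ)/def2-SVP; 19.9 kcal/mol at ωB97M-V/def2-TZVP; the move, +2.9 kcal/mol. For that change the class's median is +2.2 kcal/mol over 136 steps computed alike; eight of ten lie between 0.0 kcal/mol and +3.3 kcal/mol; this step lies inside that span. A next step of this class computed alike: its barrier at B3LYP-D3(BJ)/def2-SVP plus the class's median, give or take 2.2 kcal/mol, is what to expect at ωB97M-V/def2-TZVP: it held in eight of ten or more of these steps. For this step the sum is 19.2 kcal/mol and the barrier at ωB97M-V/def2-TZVP 19.9 kcal/mol: 0.7 kcal/mol apart, within the allowance; with nothing added the two barriers lie 2.9 kcal/mol apart; this step is itself among the 136 steps counted.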